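`CC(C)[C:4](=[O:7])[Si:3](C)(C)C`

The bond to make is Si3-O7 and the bond to break is Si3-C4, and you can find both in the reaction as drawn: `CC(C)[C:4](=[O:7])[Si:3](C)(C)C>>CC(C)[C:4][O:7][Si:3](C)(C)C`. The step drawn here, read from left to right, is a 1,2-shift of silicon from carbon to oxygen in an acylsilane.

Start on the left. What is this molecule? Its carbonyl carbon, C4, carries a double bond to O7, a single bond to Si3, and a single bond to an isopropyl group, whose central carbon holds one hydrogen and two methyl groups. And what does silicon carry? Si3 has four single bonds, one to C4 and three to methyl groups. The silicon and its three methyl groups make up a trimethylsilyl group. O7 has one partner on this side, C4. Neither molecule holds a ring, and neither is drawn with a formal charge. Every atom on the left reappears on the right, so the two structures are isomers.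

Which atoms take part? Three of them: Si3, C4 and O7. What changes between them? Si3-O7 forms, Si3-C4 breaks, and C4-O7 drops to a single bond. The isopropyl group stays on C4 and the three methyl groups stay on Si3, and none of their bonds stands among the changes.

What is new on the right? O7 now bridges C4 and Si3 through two single bonds, and O7 is the fourth partner of Si3. C4 bears two substituents, the isopropyl group and O7, and it carries no hydrogen: it is a divalent carbene carbon.

Electronic energies in the gas phase, barriers from the reactant at its lowest located minimum; both levels on geometries from B3LYP-D3(BJ)/def2-SVP. +1.8 kcal/mol: by so much this step's barrier moves from B3LYP/def2-SVP, 35.8 kcal/mol, to B3LYP-D3(BJ)/def2-SVP, 37.6 kcal/mol. Its class, 43 steps computed alike, has a median of +1.4 kcal/mol for that change, with eight of ten from +0.5 kcal/mol to +2.1 kcal/mol: this step lies inside that span. The barrier at B3LYP/def2-SVP with the class's median added came within 0.9 kcal/mol of the barrier at B3LYP-D3(BJ)/def2-SVP in eight of ten or more of these steps: allow for as much on a next step of the class. On this step itself 35.8 kcal/mol with the median added gives 37.2 kcal/mol, 0.4 kcal/mol from the 37.6 kcal/mol at B3LYP-D3(BJ)/def2-SVP: within that allowance; with nothing added the two barriers lie 1.8 kcal/mol apart; this step is itself among the 43 steps counted.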